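`CC(=O)[CH:6]=[N+:8]=[N-:1].COC[CH:5]=[CH2:4]`

An acetyl group sits on C6 and a methoxymethyl group on C5 in the reaction `CC(=O)[CH:6]=[N+:8]=[N-:1].COC[CH:5]=[CH2:4]>>COC[C@H:5]1[N:1]=[N:8][C@H:6](C(C)=O)[CH2:4]1`. As drawn, from left to right, this step is a 1,3-dipolar cycloaddition of a diazo compound to an alkene. The diazo compound `CC(=O)[CH:6]=[N+:8]=[N-:1]` contains the chain C6, N8, N1, with a formal positive charge on the central nitrogen N8 and a formal negative charge on the terminal nitrogen N1. Its carbon C6 bears one hydrogen and is doubly bonded to N8; the acetyl group is a ketone carbonyl carrying a methyl group. The alkene `[CH2:4]=[CH:5]COC` is an ether, in which a methylene carbon links C5 to the oxygen and its methyl group. Its double bond C4-C5 joins C5, which bears one hydrogen, to the methylene end C4. The product `COC[C@@H:5]1[CH2:4][C@@H:6](C(C)=O)[N:8]=[N:1]1` carries no formal charge and contains a five-membered ring of C5, N1, N8, C6 and C4. Two bonds form: C6-C4 joins the diazo carbon to the methylene end, and N1-C5 joins the terminal nitrogen to the substituted alkene carbon. C6-N8 drops to a single bond, and C4-C5 drops to a single bond. The ring has one double bond, N8-N1. C5 and C6 are stereocentres of the product, and C4 is a ring methylene between them.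
A reaction energy is the difference between the separate, relaxed molecules of the two sides; all energies are electronic energies in the gas phase; the geometries come from B3LYP-D3(BJ)/def2-SVP and stay the same at both levels. From B3LYP-D3(BJ)/def2-SVP to ωB97M-V/def2-TZVP this step's reaction energy goes from -30.5 kcal/mol to -36.1 kcal/mol; that is a shift of -5.6 kcal/mol. In this class, with 719 steps counted, shifts run from -7.4 kcal/mol to -4.4 kcal/mol in eight cases of ten, with a median of -5.9 kcal/mol; among those counted, this step lies inside that span. On a further step of the class, the estimate of the reaction energy at ωB97M-V/def2-TZVP is the value at B3LYP-D3(BJ)/def2-SVP less 5.9 kcal/mol, allowing 1.5 kcal/mol, as far as that span reaches from the median; it is the shift's spread that the margin measures: how near either level comes to the true value is another matter. On this step: -30.5 kcal/mol less 5.9 kcal/mol gives -36.4 kcal/mol; the value computed at ωB97M-V/def2-TZVP is -36.1 kcal/mol; 0.3 kcal/mol apart, inside the margin.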